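`CO[c:7]1[cH:8][cH:1]o[cH:9]1.NC(=O)[CH:6]=[CH2:4]`

Two new bonds carry this reaction: C1-C4 forms and C9-C6 forms, and no bond breaks outright. C1-C8, C7-C9 and C4-C6 each drop to a single bond, and C8-C7 rises to a double bond. In the carbamoyl member the diene `COc1ccoc1` meets `C=CC(N)=O`, and the reacting atoms carry their labels in `CO[c:7]1[cH:8][cH:1]o[cH:9]1.NC(=O)[CH:6]=[CH2:4]>>CO[C:7]1=[CH:8][C@H:1]2O[C@@H:9]1[C@@H:6](C(N)=O)[CH2:4]2`. The atoms C1, C8, C7, C9, C6 and C4 make a ring of six atoms at the transition state, and all four members share this ring size. In the drawn product the ring oxygen bridges C1 and C9.

The diene stays unchanged through the series; what varies is the group on C6. That group is joined to C6 through a carbonyl carbon in each member, and C6 is itself a reacting atom, bound to C9 in the product, while C4, bound to C1, is a bare methylene end. The members fall into three sets by the atom that the carbonyl carbon bears besides its oxygen and C6: nitrogen in the carbamoyl member and the methylcarbamoyl member (`C=CC(=O)NC`), oxygen in the methoxycarbonyl member (`C=CC(=O)OC`), hydrogen in the formyl member (`C=CC=O`).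

Three questions are open. How high is the barrier in each member? Which other quantity changes from one member to the next along with that barrier? And what does each transition state look like, judged by the two new bonds?

For the energies that come next, the level is ωB97M-V/def2-TZVP//B3LYP-D3(BJ)/def2-SVP in the gas phase and the energies are given in electronic energy, unless something else is named; a barrier is counted from the separated molecules. Across the four additions the calculation arranges the barriers in rising order of the barrier in electronic energy above the separated molecules at ωB97M-V/def2-TZVP//B3LYP-D3(BJ)/def2-SVP in the gas phase: the methoxycarbonyl member, 13.2 kcal/mol, and the formyl member, 13.7 kcal/mol, and the methylcarbamoyl member, 13.8 kcal/mol, and the carbamoyl member, 13.9 kcal/mol, about the same. These values lie within a range of 0.7 kcal/mol between the lowest and the highest value of the barrier in electronic energy above the separated molecules at ωB97M-V/def2-TZVP//B3LYP-D3(BJ)/def2-SVP in the gas phase in the series.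

Does the reaction energy change along with the barrier? Set beside the barriers, the calculation's values come in rising order of the reaction energy in electronic energy between the separate, relaxed molecules of the two sides at ωB97M-V/def2-TZVP//B3LYP-D3(BJ)/def2-SVP in the gas phase: the methoxycarbonyl member, -21.3 kcal/mol, and the methylcarbamoyl member, -21.3 kcal/mol, and the carbamoyl member, -21.1 kcal/mol, about the same; the formyl member, -18.7 kcal/mol.

What distance separates C1 from C4 at the transition state? In the optimised structures, in rising order of the length of C1-C4 at the transition state: the formyl member, 1.93 Å; the methoxycarbonyl member, 1.98 Å, and the carbamoyl member, 1.99 Å, and the methylcarbamoyl member, 1.99 Å, about the same. And how far is C9 from C6 at that point? In rising order of the length of C9-C6 at the transition state: the methylcarbamoyl member, 2.33 Å, and the carbamoyl member, 2.34 Å, and the methoxycarbonyl member, 2.36 Å, about the same; the formyl member, 2.58 Å.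

The next quantity comes from bond orders, and by bond order is meant the Wiberg bond order in the IAO basis, at B3LYP-D3(BJ)/def2-SVP. How evenly do C1-C4 and C9-C6 change at the transition state? In the calculation, in rising order of the synchronicity at the transition state: the formyl member, 0.58; the methoxycarbonyl member, 0.76, and the carbamoyl member, 0.79, and the methylcarbamoyl member, 0.79, about the same.

How far have the forming bonds come? Among the members with nitrogen or oxygen on the carbonyl carbon, the two forming bonds have made 43% of their change in bond order on average at the transition state of the carbamoyl member, the two forming bonds have made 43% of their change in bond order on average at the transition state of the methoxycarbonyl member and the two forming bonds have made 43% of their change in bond order on average at the transition state of the methylcarbamoyl member. As for where each saddle point lies on the path, the transition state of the carbamoyl member is central, the transition state of the methoxycarbonyl member is central and the transition state of the methylcarbamoyl member is central. The formyl member, with its hydrogen on the carbonyl carbon, remains: the two forming bonds have made 39% of their change in bond order on average at the transition state of the formyl member, and the transition state of the formyl member is early. Which of its two new bonds has come further? At the transition state of the formyl member, C1-C4 is further along than C9-C6.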